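Look at the two molecules you start from, `Clc1ccc([N:3]=[N+:7]=[N-:8])cc1` and `c1coc([C:5]#[CH:1])c1`. In the first, a chain of three nitrogens hangs on a benzene ring that has a chlorine para to the chain. N3 carries that ring, N7 stands in the middle with a formal plus charge, and N8 is the free end with a formal minus charge. In the second, a triple bond joins C5 and C1. C5 carries the furan ring, and C1 carries a hydrogen. So each end of the azide can meet either of two different alkyne carbons.

Which end goes to which carbon? You have two ways of closing a five-membered ring. One is drawn like this: `Clc1ccc([N:3]=[N+:7]=[N-:8])cc1.c1coc([C:5]#[CH:1])c1>>Clc1ccc(-[n:3]2[n:7][n:8][cH:1][c:5]2-c2ccco2)cc1`. Here N3-C5 and N8-C1 form, and the name for this route is the substituted carbon at substituted nitrogen path. The other is drawn like this: `Clc1ccc([N:3]=[N+:7]=[N-:8])cc1.c1coc([C:5]#[CH:1])c1>>Clc1ccc(-[n:3]2[n:7][n:8][c:5](-c3ccco3)[cH:1]2)cc1`. Here N3-C1 and N8-C5 form, and this route is the substituted carbon at terminal nitrogen path.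

What would you expect from these structures alone? The forecaster reasoned that the furan ring would donate into the alkyne and put the largest coefficient of the occupied orbital on C1. It thought that the accepting orbital of the azide would be concentrated on N8. The forecaster argued that the pairing of C1 with N8 would dominate. The forecaster reasoned that the other path would keep the two rings apart, but that the furan ring could rotate out of the way. The forecaster expected that the substituted carbon at substituted nitrogen path would have the lower barrier.

The setting, unless another is named: electronic energy, ωB97M-V/def2-TZVP//B3LYP-D3(BJ)/def2-SVP, the gas phase, with a barrier measured from the separated molecules. The blind forecast that the substituted carbon at substituted nitrogen path would have the lower barrier does not hold: the barrier in electronic energy above the separated molecules at ωB97M-V/def2-TZVP//B3LYP-D3(BJ)/def2-SVP in the gas phase on the substituted carbon at terminal nitrogen path, 18.8 kcal/mol, and that on the substituted carbon at substituted nitrogen path, 18.8 kcal/mol, are about the same.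

Before you walk each path to its transition state, fix one convention: the bond orders are of Wiberg's kind, in the IAO basis, at B3LYP-D3(BJ)/def2-SVP. Take the path that joins N3 to C5. What do you see at its saddle point? The optimised structure has N3-C5 at 2.34 Å and N8-C1 at 2.04 Å at the transition state of the substituted carbon at substituted nitrogen path. On average the two forming bonds stand at 22% of their change in bond order.

Now take the path that joins N3 to C1. Its saddle point has N3-C1 at 2.18 Å and N8-C5 at 2.22 Å at the transition state of the substituted carbon at terminal nitrogen path. On average the two forming bonds stand at 22% of their change in bond order, and N3-C1 and N8-C5 are about equally far along at the transition state of the substituted carbon at terminal nitrogen path.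

What do these two saddle points come to in energy? The barrier in electronic energy above the separated molecules at ωB97M-V/def2-TZVP//B3LYP-D3(BJ)/def2-SVP in the gas phase of the substituted carbon at substituted nitrogen path and that of the substituted carbon at terminal nitrogen path lie 0.0 kcal/mol apart, which counts as about the same. Which path do you name, then? The substituted carbon at substituted nitrogen path and the substituted carbon at terminal nitrogen path lie too close to name a winner.

What differs between the two saddle points? Look at how evenly each pair of bonds forms. The synchronicity at the transition state of the substituted carbon at terminal nitrogen path, 0.98, is larger than that at the transition state of the substituted carbon at substituted nitrogen path, 0.77. And where do they stand along the reaction? The transition state is early in both paths.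

Now the two products. The reaction energy in electronic energy between the separate, relaxed molecules of the two sides at ωB97M-V/def2-TZVP//B3LYP-D3(BJ)/def2-SVP in the gas phase on the substituted carbon at substituted nitrogen path, -71.4 kcal/mol, is higher than that on the substituted carbon at terminal nitrogen path, -73.6 kcal/mol.

And with the method that produced the geometries? The barrier in electronic energy above the separated molecules at B3LYP-D3(BJ)/def2-SVP in the gas phase on the substituted carbon at terminal nitrogen path, 13.2 kcal/mol, and that on the substituted carbon at substituted nitrogen path, 12.3 kcal/mol, are about the same.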